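`C/[CH:2]=[CH:3]/[CH2:9][CH2:1]/[CH:7]=[CH:4]/c1ccccc1`

A methyl group sits on C2 and a phenyl ring on C4, and these two carbons are the outer ends of the reacting stretch: `C/[CH:2]=[CH:3]/[CH2:9][CH2:1]/[CH:7]=[CH:4]/c1ccccc1>>C[C@@H:2]([CH:3]=[CH2:9])[C@H:4](c1ccccc1)[CH:7]=[CH2:1]`. The step drawn here, read from left to right, is a Cope rearrangement.

The reactant is an open chain of seven carbons. It runs from the methyl group through C2, C3, C9, C1 and C7 to C4, which carries the phenyl ring. It has two carbon-carbon double bonds in the chain, C2-C3 and C7-C4, both drawn trans, and two methylene carbons, C9 and C1, keep them apart. C2, C3, C7 and C4 each bear one hydrogen. Nothing else sits on the chain: the reactant has no heteroatom, no charge and no stereocentre.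

Six carbons take part: C2, C3, C9, C1, C7 and C4. The methyl carbon and the phenyl ring stand outside the reacting atoms. At the saddle point these six atoms form a ring with a boat shape. C9-C1, the single bond between the two methylene carbons, breaks. C2-C4 forms, joining the carbon that bears the methyl group to the carbon that bears the phenyl ring. C2-C3 drops to a single bond, and so does C7-C4. C3-C9 rises to a double bond, and so does C1-C7.

The product is again an open chain, with a methylene end at C9 and another at C1. C2 now bears the methyl group and the vinyl group C3-C9, and C4 bears the phenyl ring and the vinyl group C1-C7. Both C2 and C4 are stereocentres, each drawn with a set configuration.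

Electronic energies in the gas phase, barriers from the reactant at its lowest located minimum; both levels on geometries from B3LYP-D3(BJ)/def2-SVP. +8.0 kcal/mol: by so much this step's barrier moves from B3LYP-D3(BJ)/def2-SVP, 39.5 kcal/mol, to ωB97M-V/def2-TZVP, 47.5 kcal/mol. Among the 506 steps of its class computed alike the median move is +7.2 kcal/mol; between +5.5 kcal/mol and +9.3 kcal/mol lie eight of ten: this step lies inside that span. What to allow for on a next step of this class computed alike: 2.1 kcal/mol around the barrier at B3LYP-D3(BJ)/def2-SVP with the class's median added, as in eight of ten or more of these steps. This step's own sum, 46.7 kcal/mol, misses its barrier at ωB97M-V/def2-TZVP by 0.8 kcal/mol: within the allowance.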